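The bonds to find are the two that break in `CCC(=O)[C:10]1=[C:5](C(=O)OC)[C:2](=[O:3])[C:6](=[O:4])[N:1]1C>>CCC(=O)/[C:10]([C:5](C(=O)OC)=[C:2]=[O:3])=[N:1]\C.[C-:6]#[O+:4]`: N1-C6 and C6-C2. None is drawn as forming. The step drawn here, read from left to right, is a loss of carbon monoxide from a pyrrole-2,3-dione to an imidoylketene. What is the reactant, then? You have a five-membered ring of N1, C6, C2, C5 and C10, with a double bond between C10 and C5. N1 carries a methyl group, C10 a propanoyl group and C5 a methyl ester group. C2 bears O3 and C6 bears O4, each as a carbonyl oxygen. Which atoms come away? C6 and O4 leave as carbon monoxide, `[C-:6]#[O+:4]`, drawn with a triple bond between them, a formal negative charge on C6 and a formal positive charge on O4. What remains is an open chain, `CCC(=O)/[C:10](=[N:1]\C)[C:5](=[C:2]=[O:3])C(=O)OC`. How do its bonds read? N1-C10 rises to a double bond. C5-C10 drops to a single bond. C2-C5 rises to a double bond, which gives the chain its ketene end of C5, C2 and O3. Now count neighbours in that chain: C2 has two, C5 and O3, and N1 has two, C10 and the methyl carbon. C10 has three: N1, C5 and the carbonyl carbon of the propanoyl group. One molecule stands on the left of the arrow, two on the right. One level serves throughout, B3LYP-D3(BJ)/def2-SVP, and the energies are electronic; the zero of every barrier is the reactant at its lowest located minimum; every structure stays as optimised in the gas phase; a solvent model changes the energy alone. The barrier of this step is 44.1 kcal/mol in the gas phase, 48.9 kcal/mol in a conductor-like polarizable continuum model of acetonitrile: the change of medium shifts the barrier by +4.8 kcal/mol. With 245 steps of this class counted, the median shift of the barrier is +5.1 kcal/mol; eight of ten lie between +4.0 kcal/mol and +6.0 kcal/mol; this step belongs to those counted and lies within that span. Should a further step of the class come up, the barrier in the gas phase plus 5.1 kcal/mol serves as the estimate of the one in the conductor-like model of acetonitrile; that estimate has a margin of 1.1 kcal/mol, the span's greatest distance from the median; no error of a continuum model is in that margin, only the spread of the shift. This step's barrier by the rule is 44.1 kcal/mol plus 5.1 kcal/mol, which is 49.2 kcal/mol; the calculation in the conductor-like model of acetonitrile gives 48.9 kcal/mol, so that 0.3 kcal/mol lies between the two, inside the margin; had nothing been added, 4.8 kcal/mol would lie between the two.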